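`O=[C:5]=[CH:3]F.CCOC[CH:8]=[O:1]`

A fluorine atom and a hydrogen atom sit on C3, the end carbon of the cumulated unit in fluoroketene, `O=[C:5]=[CH:3]F`. Its neighbour C5 is the central carbon of that unit: it carries no hydrogen and is double-bonded to C3 on one side and to an unlabelled oxygen atom on the other. The partner molecule is ethoxyacetaldehyde, `CCOC[CH:8]=[O:1]`. Its formyl group consists of C8, which carries one hydrogen, and O1, which is double-bonded to C8. Next to C8 stands a methylene carbon, and this carbon bears an ethoxy group through the ether oxygen atom. Four atoms take part in the bond changes: C3 and C5 from fluoroketene, C8 and O1 from the aldehyde. Two bonds form in the same step: C3-C8 joins the end carbon of the ketene to the formyl carbon, and C5-O1 joins the central carbon of the ketene to the formyl oxygen. At the same atoms, C3-C5 drops to a single bond, and C8-O1 drops to a single bond. The product is `CCOC[C@H:8]1[O:1][C:5](=O)[C@H:3]1F`, a lactone with a four-membered ring. Going round this ring, O1 is bonded to C5, C5 to C3, C3 to C8, and C8 back to O1. C5 is now the carbonyl carbon of the lactone and keeps the unlabelled oxygen atom as its double-bonded partner. The fluorine atom stays on C3, beside its hydrogen, and C8 keeps its hydrogen as well. The methylene carbon and its ethoxy group now form an ethoxymethyl side chain on C8. The fluorine atom and this side chain therefore stand on neighbouring ring carbons, and the product is drawn with a defined configuration at both C3 and C8. For this reaction's class there is a card, counted over 30 reactions that we computed ourselves; as drawn, each is a [2+2] cycloaddition of a ketene with a carbonyl compound to a beta-lactone, and each has a path that joins its two ends; all of them pair a monosubstituted ketene with an aliphatic aldehyde, vary in the group on the ketene's end carbon and in the group on the methylene carbon beside the formyl group, and have a halogen and a group bound through O, N, S or Se as their varied groups. Energies are electronic energies at ωB97M-V/def2-TZVP//B3LYP-D3(BJ)/def2-SVP in the gas phase; a barrier counts from the separated molecules. From 10.9 kcal/mol to 19.7 kcal/mol run the middle eight tenths of the card's barriers; the median of all is 16.5 kcal/mol. How far such an estimate carries, the members show: left out in turn and given the median of the others, they are missed by 3.2 kcal/mol on the mean; for 40% of them the estimate lies within two kcal/mol. For this reaction the estimate, the median of the other members, is 16.7 kcal/mol. Calculated, the barrier is 12.6 kcal/mol. Among the card's barriers this one lies inside the span that holds eight of ten. At 4.1 kcal/mol too high, the estimate's miss is larger than the card's mean error of 3.2 kcal/mol. At the saddle point, C3-C8: between 2.22 Å and 2.50 Å in eight of ten of the card's reactions, 2.35 Å by the card's estimate, 2.36 Å in the calculation; C5-O1: between 1.63 Å and 1.90 Å in eight of ten of the card's reactions, 1.78 Å by the card's estimate, 1.86 Å in the calculation. Judged by how far the bond changes have come, the transition state is early.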